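Here is the step as drawn, and you start with the groups on and beside its reacting atoms: `O=[C:8]1[C@@H:7]2C[C@H](c3cccc(Cl)c3)[C@@H:4]([CH:6]=[CH:2]2)[O:9]1>>O=[C:8]=[O:9].Clc1cccc([C@H]2C[CH:7]=[CH:2][CH:6]=[CH:4]2)c1`. As drawn, from left to right, this step is a retro-Diels-Alder loss of carbon dioxide from the bicyclic adduct of a 2-pyrone and an alkene. What sits at C4? One hydrogen, the lactone oxygen O9, the alkene carbon C6, and a ring carbon that bears a phenyl group with chlorine in the meta position. What sits at C7? One hydrogen, the carbonyl carbon C8, the alkene carbon C2, and a methylene group, which links C7 to that aryl-bearing carbon. C8 holds a doubly bonded oxygen and a single bond to O9. Now step back and view the whole reactant: it is a bicyclic lactone, a six-membered carbon ring spanned by a two-atom ester bridge. Where does that bridge attach? At C4 and C7, and it runs through O9 and C8. What do you find on the product side? One molecule is carbon dioxide, made up of C8, O9 and the carbonyl oxygen. The other is a cyclohexadiene, with the aryl-bearing carbon beside C4 and the methylene group beside C7. Which bonds are gone? C7-C8 breaks, and C4-O9 breaks. Which connections are new? None: every bonded pair on the product side is already bonded in the reactant. What changes in those pairs is the bond type. C2-C6 drops to a single bond. C7-C2 rises to a double bond, and C6-C4 rises to a double bond. O9-C8 also rises to a double bond. The two levels differ in how the energy is computed, not in the structures: the geometries are those of B3LYP-D3(BJ)/def2-SVP; a reaction energy is the difference between the separate, relaxed molecules of the two sides; electronic energies in the gas phase are used throughout. At B3LYP/def2-SVP this step's reaction energy is -9.0 kcal/mol; at B3LYP-D3(BJ)/def2-SVP it is -3.7 kcal/mol, a shift of +5.3 kcal/mol. Within the class, over 384 counted steps, the shift has a median of +6.2 kcal/mol, eight of ten from +5.5 kcal/mol to +7.2 kcal/mol; this step, one of those counted, lies under that span. Given a further step of the class, add 6.2 kcal/mol to its reaction energy at B3LYP/def2-SVP to estimate the one at B3LYP-D3(BJ)/def2-SVP, with a margin of 1.0 kcal/mol (how far that span reaches from its median); the margin is on the shift between the two levels alone, not on how accurate either level is. Worked on this step, -9.0 kcal/mol plus 6.2 kcal/mol makes -2.8 kcal/mol, against -3.7 kcal/mol at B3LYP-D3(BJ)/def2-SVP, a gap of 0.9 kcal/mol, inside the margin; a step beyond the span's end nearer the median can still lie inside the margin, which is the span's longer side.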